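Start at the reactant end, where nothing has changed yet, and take stock of what is drawn. One partner is `[H]/N=[C-:7]/[NH+:9]=[CH2:1]`: C7 carries a formal negative charge, its neighbour N9 a formal positive one, and N9 is joined by a double bond to the methylene carbon C1. The other partner is ethane, `C[CH3:3]`, in which C3 holds the hydrogen H3. The product is `[H]/N=[CH:7]/[NH:9][CH2:1][CH2:3]C`, a single open chain.

What has to happen to get from one to the other? Comparing the drawings gives the list. C7-H3 forms. C1-C3 forms. C3-H3 breaks. C1-N9 drops to a single bond. The hydrogen leaves the ethane carbon for C7, and that same ethane carbon ends up attached to C1.

That list says nothing about timing, and a sceptic has to ask for it. Is there one episode of bond change along the path or several? Where on the path does the transition state lie? Which of the two new bonds has come further there? How high is the climb?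

Two conventions are needed before any number means anything. On how a bond is gauged, the bond orders are of Wiberg's kind, in the IAO basis. On energies, unless something else is named, an energy here is an electronic energy at B3LYP-D3(BJ)/def2-SVP in the gas phase, and a barrier is counted from the complex of the two partners.

Take the shape of the path to begin with: along the path the bonds change in one stage.

Next, the top of the climb. What has to be known there is where H3 stands between its two carbons, and what separates C1 from C3. The computed path supplies it: 39% into the stretch of the path in which the bonds change, the electronic energy at B3LYP-D3(BJ)/def2-SVP in the gas phase stands at 22.6 kcal/mol above the complex of the two partners; C7-H3 is 1.35 Å long (bond order 0.50), C1-C3 is 2.60 Å long (0.33), C3-H3 is 1.42 Å long (0.45). This is the saddle point itself, for the transition state lies at 39% of the stretch of the path in which the bonds change. As to its character, judged by how far the bond changes have come, the transition state is central. On the two new bonds, at the transition state, C7-H3 is further along than C1-C3.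

How much trust does the height deserve? The geometry's own level yields a barrier in electronic energy above the complex of the two partners at B3LYP-D3(BJ)/def2-SVP in the gas phase that comes to 22.6 kcal/mol. Re-evaluating the energy on the same geometries returns a barrier in electronic energy above the complex of the two partners at ωB97M-V/def2-TZVP//B3LYP-D3(BJ)/def2-SVP in the gas phase that comes to 26.5 kcal/mol.

One question is left for the product side of the saddle. Where do H3 and the carbon pair C1 and C3 stand there, and what is the energy? Following the path onward, 75% into the stretch of the path in which the bonds change, the electronic energy at B3LYP-D3(BJ)/def2-SVP in the gas phase stands at 0.6 kcal/mol above the complex of the two partners; C7-H3 is 1.09 Å long (bond order 0.88), C1-C3 is 2.30 Å long (0.76), C3-H3 is 1.94 Å long (0.04).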